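`N#C[C:9]1=[C:7](C2CC2)[C@H:6]2O[C@@H:5]1[CH:1]=[CH:4]2`

Look first at what sits on the reacting atoms. C9 carries the cyano group and C7 carries the cyclopropyl group, and these two carbons share a double bond. C5 and C6 are the two ring carbons that hold the oxygen bridge, and each bears one hydrogen. C1 and C4 share the other double bond. Here is the step as drawn: `N#C[C:9]1=[C:7](C2CC2)[C@H:6]2O[C@@H:5]1[CH:1]=[CH:4]2>>N#C[C:9]#[C:7]C1CC1.o1[cH:6][cH:4][cH:1][cH:5]1`. The step drawn here, read from left to right, is a retro-Diels-Alder loss of an alkyne from a 7-oxanorbornadiene to a furan. Which bonds have to go? C6-C7 and C5-C9 break. C9 and C7 leave as the alkyne `N#CC#CC1CC1`, and the oxygen stays in the ring of the furan `c1ccoc1`.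

What would you expect from these structures alone? The forecaster reasoned that the forming furan would bring part of its stabilisation already at the transition state. That should make the barrier lower than for a step that releases an ordinary diene. The forecaster argued that the bicyclic reactant would also give energy back as the bonds stretch. The forecaster thought that both bonds would still have to stretch a good way before the transition state. And the energy of the whole step? The forecaster reasoned that breaking two sigma bonds and making a net two pi bonds would be costly. It expected the new furan ring and the relief of the bicyclic framework to pay back much of that cost. It concluded that the fragmentation would be endothermic in electronic energy.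

Now for the numbers. What follows is electronic energy at ωB97M-V/def2-TZVP on geometries from B3LYP-D3(BJ)/def2-SVP in the gas phase wherever nothing else is named, with each barrier counted from the reactant at its lowest located minimum. How high is the climb? The calculation gives a barrier in electronic energy above the reactant at its lowest located minimum at ωB97M-V/def2-TZVP//B3LYP-D3(BJ)/def2-SVP in the gas phase that comes to 39.6 kcal/mol. The blind forecast of 28.0 kcal/mol for the barrier in electronic energy above the reactant at its lowest located minimum at ωB97M-V/def2-TZVP//B3LYP-D3(BJ)/def2-SVP in the gas phase came out 11.6 kcal/mol too low.

You can now walk up the ladder of energies. Next on it stands a barrier in electronic energy with zero-point energy above the reactant at its lowest located minimum at ωB97M-V/def2-TZVP//B3LYP-D3(BJ)/def2-SVP in the gas phase that comes to 37.2 kcal/mol. Then comes a barrier in enthalpy above the reactant at its lowest located minimum at ωB97M-V/def2-TZVP//B3LYP-D3(BJ)/def2-SVP in the gas phase that comes to 37.8 kcal/mol. The rung after that holds a barrier in free energy (harmonic, 1 atm) above the reactant at its lowest located minimum at ωB97M-V/def2-TZVP//B3LYP-D3(BJ)/def2-SVP in the gas phase that comes to 36.2 kcal/mol. What do the low modes do? Here you find a barrier in free energy (low modes after Grimme, 1 atm) above the reactant at its lowest located minimum at ωB97M-V/def2-TZVP//B3LYP-D3(BJ)/def2-SVP in the gas phase that comes to 36.4 kcal/mol. The standard state says at which pressure or concentration of the species a free energy is quoted, and for dissolved species that is a fixed concentration. Change it and you have a barrier in free energy (harmonic, 1 M) above the reactant at its lowest located minimum at ωB97M-V/def2-TZVP//B3LYP-D3(BJ)/def2-SVP in the gas phase that comes to 36.2 kcal/mol. Its counterpart is a barrier in free energy (low modes after Grimme, 1 M) above the reactant at its lowest located minimum at ωB97M-V/def2-TZVP//B3LYP-D3(BJ)/def2-SVP in the gas phase that comes to 36.4 kcal/mol.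

Now return to electronic energy and ask where the count starts. The path has a minimum at its reactant end, a starting point of its own. Counted from there, you have a barrier in electronic energy above the minimum at the reactant end of the path at ωB97M-V/def2-TZVP//B3LYP-D3(BJ)/def2-SVP in the gas phase that comes to 39.6 kcal/mol.

Where does the step lead? The path shows a reaction energy of 7.2 kcal/mol in electronic energy between the minima at the two ends of the path at B3LYP-D3(BJ)/def2-SVP in the gas phase. The calculation has a reaction energy of 12.7 kcal/mol in electronic energy between the minima at the two ends of the path at ωB97M-V/def2-TZVP//B3LYP-D3(BJ)/def2-SVP in the gas phase. It also has a reaction energy of 16.4 kcal/mol in electronic energy between the separate, relaxed molecules of the two sides at ωB97M-V/def2-TZVP//B3LYP-D3(BJ)/def2-SVP in the gas phase. The blind forecast of 12.0 kcal/mol for the reaction energy in electronic energy between the separate, relaxed molecules of the two sides at ωB97M-V/def2-TZVP//B3LYP-D3(BJ)/def2-SVP in the gas phase came out 4.4 kcal/mol too low.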